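`F/[CH:7]=[CH:5]/[CH:1]=[CH2:8].COc1ccccc1[CH:3]=[O:9]`

Fluorine sits on C7, one end of a chain of four carbons, C7, C5, C1 and C8, and the other end, C8, is a bare methylene. C3 is an aldehyde carbon doubly bonded to O9, and it carries a benzene ring with a methoxy group on the neighbouring ring position. The reaction as drawn is `F/[CH:7]=[CH:5]/[CH:1]=[CH2:8].COc1ccccc1[CH:3]=[O:9]>>COc1ccccc1[C@@H:3]1[C@H:7](F)[CH:5]=[CH:1][CH2:8][O:9]1`. The step drawn here, read from left to right, is a hetero-Diels-Alder reaction of a diene with a heterodienophile.

What changes in the drawing? C7-C3 forms and C8-O9 forms, and the product is a six-membered ring. C3-O9, C7-C5 and C1-C8 each drop to a single bond, while C5-C1 gains double-bond character.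

How hard should that be? The forecaster judged the carbonyl group a poor partner without activation. It reasoned that the ortho methoxy group would make the carbonyl carbon less electrophilic. The fluorine should also lower the reactivity of the diene and slow the forming C7-C3 bond. The forecaster concluded that the barrier would lie above that of an all-carbon case.

And the balance of the bonds? The forecaster reasoned that three pi bonds would be traded for two sigma bonds and a new carbon-carbon pi bond. It expected a smaller gain than in all-carbon cases, with a strong carbonyl pi bond given up and the conjugation of the aryl ring lost. The product should still lie below the reactants in electronic energy.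

How high is the saddle point, then? The level is ωB97M-V/def2-TZVP//B3LYP-D3(BJ)/def2-SVP in the gas phase, the energies are given in electronic energy and a barrier is counted from the separated molecules, unless something else is named. The step meets a 26.5 kcal/mol barrier in electronic energy above the separated molecules at ωB97M-V/def2-TZVP//B3LYP-D3(BJ)/def2-SVP in the gas phase. The blind forecast of 32.0 kcal/mol for the barrier in electronic energy above the separated molecules at ωB97M-V/def2-TZVP//B3LYP-D3(BJ)/def2-SVP in the gas phase proved 5.5 kcal/mol too high.

What do the other kinds of energy make of the same saddle point? Zero-point energy is the vibrational energy that a molecule keeps even at absolute zero. With it the step shows a 28.2 kcal/mol barrier in electronic energy with zero-point energy above the separated molecules at ωB97M-V/def2-TZVP//B3LYP-D3(BJ)/def2-SVP in the gas phase. Enthalpy gives a 27.3 kcal/mol barrier in enthalpy above the separated molecules at ωB97M-V/def2-TZVP//B3LYP-D3(BJ)/def2-SVP in the gas phase. Free energy gives a 41.5 kcal/mol barrier in free energy (harmonic, 1 atm) above the separated molecules at ωB97M-V/def2-TZVP//B3LYP-D3(BJ)/def2-SVP in the gas phase. Treating the low modes apart gives a 42.6 kcal/mol barrier in free energy (low modes after Grimme, 1 atm) above the separated molecules at ωB97M-V/def2-TZVP//B3LYP-D3(BJ)/def2-SVP in the gas phase. A change of standard state gives a 39.6 kcal/mol barrier in free energy (harmonic, 1 M) above the separated molecules at ωB97M-V/def2-TZVP//B3LYP-D3(BJ)/def2-SVP in the gas phase and a 40.7 kcal/mol barrier in free energy (low modes after Grimme, 1 M) above the separated molecules at ωB97M-V/def2-TZVP//B3LYP-D3(BJ)/def2-SVP in the gas phase.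

From where is the climb counted? The other starting point carries a 30.1 kcal/mol barrier in electronic energy above the complex of the two partners at ωB97M-V/def2-TZVP//B3LYP-D3(BJ)/def2-SVP in the gas phase. Its free-energy values include a 33.5 kcal/mol barrier in free energy (harmonic, 1 M) above the complex of the two partners at ωB97M-V/def2-TZVP//B3LYP-D3(BJ)/def2-SVP in the gas phase and a 33.0 kcal/mol barrier in free energy (low modes after Grimme, 1 M) above the complex of the two partners at ωB97M-V/def2-TZVP//B3LYP-D3(BJ)/def2-SVP in the gas phase. Counted from the complex of the two partners the barrier in electronic energy at B3LYP-D3(BJ)/def2-SVP in the gas phase is 5.7 kcal/mol higher than counted from the separated molecules. One caution: in a basis of this size each partner borrows the other's basis functions once the two are close, which lowers the complex and the transition state by a few kcal/mol against the separated molecules (basis-set superposition).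

Where does the step lead? The path has a reaction energy that comes to -15.3 kcal/mol in electronic energy between the minima at the two ends of the path at ωB97M-V/def2-TZVP//B3LYP-D3(BJ)/def2-SVP in the gas phase. The same two ends have a reaction energy that comes to -11.2 kcal/mol in electronic energy between the minima at the two ends of the path at B3LYP-D3(BJ)/def2-SVP in the gas phase. The separated species have a reaction energy that comes to -24.9 kcal/mol in electronic energy between the separate, relaxed molecules of the two sides at ωB97M-V/def2-TZVP//B3LYP-D3(BJ)/def2-SVP in the gas phase. The blind forecast of -12.0 kcal/mol for the reaction energy in electronic energy between the separate, relaxed molecules of the two sides at ωB97M-V/def2-TZVP//B3LYP-D3(BJ)/def2-SVP in the gas phase proved 12.9 kcal/mol too high.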